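From the structures alone, the forecaster reasoned that the two ends of the nitrogen chain should not react alike. The step drawn here, read from left to right, is a 1,3-dipolar cycloaddition of an azimine to an alkene. Partner A is `C/[N:6]=[N+:9](\C)[N-:5]C(C)=O`, which bears N5, N6 and N9, and partner B is `[CH2:1]=[CH:2]C(=O)OC`, which bears C1 and C2.

In partner A the chain runs N5, N9, N6. N5 bears the acetyl group and the formal negative charge, the central N9 bears a methyl group and the formal positive charge, and N6 bears a methyl group and is joined to N9 by the drawn double bond. In partner B, C2 bears the ester group and C1 is the terminal methylene end of the alkene. As drawn, N6-C1 and N5-C2 are the two bonds that form. In the same step, N6-N9 and C1-C2 each drop to a single bond. The product holds a five-membered ring of three nitrogens and two carbons. In that ring N9 stays bonded to N5 and N6 as well as to its methyl group, and the acetyl-bearing N5 stands next to the ester-bearing C2.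

The forecaster argued that the acetyl group should draw electron density away from N5 and leave it the weaker nucleophile. N6 was expected to hold the higher-lying lone pair and to drive the reaction. The forecaster reasoned that N6 should reach for the electrophilic terminal carbon C1 and that this bond should be the shorter of the two at the transition state. N5-C2 was expected to stay long, with a deactivated nitrogen meeting the ester-bearing carbon. The forecaster reasoned that a reactive dipole and an activated alkene should keep the climb low. The forecaster concluded that the transition state should be early since both forming bonds should still be long and the alkene should only be starting to pyramidalize.

The calculation locates a saddle point with a single imaginary frequency of 396i cm-1, and the path runs in one stage. This transition state has the endo shape, with the ester carbonyl group s-cis to the reacting C1-C2 double bond. Within its mode of motion, N6-C1 makes up 88% of the stretching of the two forming bonds in the imaginary mode, and N5-C2 makes up 12% of the stretching of the two forming bonds in the imaginary mode.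

Where do the two forming bonds stand at this point? The optimised structure has an N6-C1 distance of 1.88 Å at the transition state. The forecast of 2.15 Å for N6-C1 came out 0.27 Å too long. The other contact, from the acetyl-bearing nitrogen to the ester-bearing carbon, comes with an N5-C2 distance of 2.32 Å. The forecast of 2.55 Å for N5-C2 came out 0.23 Å too long. For comparison, the closed ring has an N6-C1 distance of 1.46 Å at the product end of the path and an N5-C2 distance of 1.48 Å.

Distances alone leave open how much bonding has developed at the saddle point. The bond orders are of Wiberg's kind, in the IAO basis and the charges are IAO charges, at B3LYP-D3(BJ)/def2-SVP. The two new links carry an N6-C1 bond order of 0.53 at the transition state and an N5-C2 bond order of 0.24. Within the partners, the bonds of the old skeleton show an N6-N9 bond order of 1.27 and a C1-C2 bond order of 1.38. Expressed as progress, N6-C1 has made 53% of its change in bond order, and N5-C2 has made 25% of its change in bond order. As for the sequence, along the path N6-C1 changes before N5-C2. On average the two forming bonds stand at 39% of their change in bond order at the transition state. The blind forecast that the transition state would be early holds: the transition state is early.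

How much charge passes between the partners at this point, and which pair of frontier orbitals lies closest? Partner A has given up 0.08 e of charge at the transition state, and partner B has taken up 0.08 e of charge at the transition state. The end of the chain that bears the acetyl group has a charge of -0.35 e on N5 at the reactant end of the path and then a charge of -0.24 e on N5 at the transition state. The opposite end of the chain has a charge of -0.17 e on N6 at the reactant end of the path and then a charge of -0.15 e on N6 at the transition state. Among the frontier orbitals, the gap from the HOMO of partner A to the LUMO of partner B at B3LYP-D3(BJ)/def2-SVP, 5.0 eV, is smaller than the gap from the HOMO of partner B to the LUMO of partner A at B3LYP-D3(BJ)/def2-SVP, 5.5 eV.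

The remaining questions concern energy. From here on, energies are given in electronic energy at ωB97M-V/def2-TZVP//B3LYP-D3(BJ)/def2-SVP in the gas phase, unless something else is named, and a barrier is counted from the complex of the two partners. The distortion of each partner into its shape at the saddle point comes at a cost: the electronic distortion energy of partner A at B3LYP-D3(BJ)/def2-SVP in the gas phase, 7.0 kcal/mol, is smaller than that of partner B, 10.8 kcal/mol. Against that cost stands an electronic interaction energy of -19.7 kcal/mol between the two distorted partners at the transition state at B3LYP-D3(BJ)/def2-SVP in the gas phase. Over the step as a whole, the calculation gives a reaction energy of -26.8 kcal/mol in electronic energy between the minima at the two ends of the path at ωB97M-V/def2-TZVP//B3LYP-D3(BJ)/def2-SVP in the gas phase.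

What remains is the height of the climb over the saddle point. Keeping the structures of the saddle point and of the minima on both sides as B3LYP-D3(BJ)/def2-SVP gave them, the barrier in electronic energy above the complex of the two partners in the gas phase is 12.4 kcal/mol at B3LYP-D3(BJ)/def2-SVP, 17.4 kcal/mol at M06-2X/6-311+G(d,p), 18.6 kcal/mol at M06-2X/def2-TZVP, 16.4 kcal/mol at ωB97X-D/6-311+G(d,p) and 18.4 kcal/mol at ωB97M-V/def2-TZVP. The blind forecast of 12.0 kcal/mol for the barrier in electronic energy above the complex of the two partners at ωB97M-V/def2-TZVP//B3LYP-D3(BJ)/def2-SVP in the gas phase came out 6.4 kcal/mol too low.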